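`C/[CH:8]=[CH:3]\O.C[C:9](C)=[NH:7]`

Which bonds are made and which lose double-bond order at C9-C8, N7-C3, C3-C8 and C9-N7 in the step `C/[CH:8]=[CH:3]\O.C[C:9](C)=[NH:7]>>C[C:9]1(C)[NH:7][C@@H:3](O)[C@H:8]1C`, and where does its barrier stand among the steps of its class? What changes in this step is this: a carbon-carbon bond forms, a carbon-nitrogen bond forms, a carbon-carbon double bond becomes a single bond and a carbon-nitrogen double bond becomes a single bond; the class of this step holds steps that start from two molecules, taken from a public data set and computed anew, that share one pattern of such changes with it. Of a structure only the changing bonds, and which of them have an atom in common, decide on membership; 10 non-hydrogen atoms is the largest member's size.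

One molecule, `C/[CH:8]=[CH:3]\O`, is an enol with a chain of three carbons. C3 bears the hydroxyl group and one hydrogen, C8 bears a methyl group and one hydrogen, and C3-C8 is the double bond between them. The partner, `C[C:9](C)=[NH:7]`, is the imine of acetone. C9 bears two methyl groups, N7 bears one hydrogen, and C9-N7 is its double bond. C9-C8 forms, joining the imine carbon to the methyl-bearing end of the enol. N7-C3 forms, joining the imine nitrogen to the hydroxyl-bearing end. C3-C8 drops to a single bond, and C9-N7 drops to a single bond. At the saddle point the reacting atoms C9, C8, C3 and N7 form a ring of four atoms. The product, `C[C@@H:8]1[C@H:3](O)[NH:7][C:9]1(C)C`, is an azetidine, a saturated ring of four atoms with one nitrogen, in which C3 and C8 are now stereocentres and N7 is a secondary amine nitrogen.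

The geometries come from B3LYP-D3(BJ)/def2-SVP; the barriers, electronic energies in the gas phase, count from the separated molecules. From B3LYP-D3(BJ)/def2-SVP to ωB97M-V/def2-TZVP this step's barrier goes from 55.4 kcal/mol to 58.7 kcal/mol: by +3.3 kcal/mol. Of its class 85 steps are computed alike: for them that move has a median of +2.7 kcal/mol, and eight of ten lie between +1.2 kcal/mol and +4.6 kcal/mol: this step lies inside that span. What carries over to a next step computed alike is the barrier at B3LYP-D3(BJ)/def2-SVP plus the class's median, with an allowance of 1.9 kcal/mol, as an estimate of the barrier at ωB97M-V/def2-TZVP: in the class itself that held for eight of ten or more of the steps. Taken as it is, this step's barrier at B3LYP-D3(BJ)/def2-SVP misses the one at ωB97M-V/def2-TZVP by 3.3 kcal/mol; adding the median gives 58.1 kcal/mol and leaves 0.6 kcal/mol: within the allowance. This step is itself among the 85 steps counted.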